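In `C/[C:6](N)=[N:3]\[C:5](C)=[CH:7]\O` the reacting atoms make up a chain of four, C6, N3, C5 and C7. C6 carries a methyl group and an amino group and is drawn with a double bond to N3. N3 is joined by a single bond to C5, which bears a methyl group and is drawn with a double bond to C7. C7 carries a hydroxyl group and one hydrogen. In the product `C[C:6]1(N)[N:3]=[C:5](C)[CH:7]1O` the two ends of this chain are joined, so a ring closes. The bond C6-C7 forms. The bond C5-C7 drops to a single bond, C5-N3 rises to a double bond, and C6-N3 drops to a single bond. At the saddle point the reacting atoms form a ring of four atoms.

The saddle point and the minima on both sides of it were optimised at B3LYP-D3(BJ)/def2-SVP; every other level treated below is a single point on those geometries. How high is the climb to this ring closure, and on which side of the reactant does the product lie? How does each number respond when the level is changed while the geometries are kept? As a convention for what comes next, barriers are counted from the minimum at the reactant end of the path; unless something else is named they are given in electronic energy, in the gas phase, at B3LYP-D3(BJ)/def2-SVP.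

At the geometry's own level the ring closure has a barrier of 34.5 kcal/mol in electronic energy above the minimum at the reactant end of the path at B3LYP-D3(BJ)/def2-SVP in the gas phase. Across the whole step the same treatment yields a reaction energy in electronic energy between the minima at the two ends of the path at B3LYP-D3(BJ)/def2-SVP in the gas phase that comes to 14.7 kcal/mol.

The next level in turn returns a barrier of 34.9 kcal/mol in electronic energy above the minimum at the reactant end of the path at M06-2X/def2-TZVP//B3LYP-D3(BJ)/def2-SVP in the gas phase. For this change, going from B3LYP-D3(BJ)/def2-SVP to M06-2X/def2-TZVP//B3LYP-D3(BJ)/def2-SVP, in electronic energy in the gas phase, moves the barrier, counted from the minimum at the reactant end of the path, by 0.5 kcal/mol, which counts as about the same. The accompanying result for the step as a whole is a reaction energy in electronic energy between the minima at the two ends of the path at M06-2X/def2-TZVP//B3LYP-D3(BJ)/def2-SVP in the gas phase that comes to 11.3 kcal/mol.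

The remaining level assigns the step a barrier of 32.8 kcal/mol in electronic energy above the minimum at the reactant end of the path at ωB97M-V/def2-TZVP//B3LYP-D3(BJ)/def2-SVP in the gas phase. Here going from B3LYP-D3(BJ)/def2-SVP to ωB97M-V/def2-TZVP//B3LYP-D3(BJ)/def2-SVP, in electronic energy in the gas phase, lowers the barrier, counted from the minimum at the reactant end of the path, by 1.7 kcal/mol. Between reactant and product the calculation finds a reaction energy in electronic energy between the minima at the two ends of the path at ωB97M-V/def2-TZVP//B3LYP-D3(BJ)/def2-SVP in the gas phase that comes to 8.4 kcal/mol.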